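Student: Which bonds have to be made and broken in `FC(F)(F)c1ccc(C2([S@@H+:7][SiH2-:4])CC2)cc1>>FC(F)(F)c1ccc(C2([S:7][SiH3:4])CC2)cc1`, and what does this step come to in energy?

Tutor: Si4-H7 has to be made, and S7-H7 has to be broken. As drawn, from left to right, this step is a shift of a hydrogen from sulfur to silicon in the Lewis adduct of a silylene with a single thiol molecule, the second half of the insertion into the S-H bond, computed in the gas phase. Read the left side of the arrow. One molecule stands there, and it holds a cyclopropane ring with a benzene ring attached to one of its carbons. The benzene ring bears a trifluoromethyl group at the position opposite that attachment. The same cyclopropane carbon carries S7, the sulfur of the thiol, and Si4 is the silicon of the silylene. S7 has three bonds as drawn, H7 being one of them, and a formal positive charge. Si4 carries a formal negative charge. The right side of the arrow also holds one molecule, a silyl sulfide on that same cyclopropane carbon. S7 there has two bonds and Si4 has four, the former H7 being one of the four. Neither atom carries a formal charge on that side, and Si4 ends a silyl group with three hydrogens, the former H7 among them. Each side is neutral overall as drawn, the positive charge at S7 and the negative charge at Si4 cancelling on the left.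

The class is one in which one molecule becomes another; the level is B3LYP-D3(BJ)/def2-SVP in the gas phase, for geometries and harmonic frequencies too; both reaction energies are taken between the reactant and the product, each at its lowest located minimum, the reactant side's energy being taken off the product side's; for the free energies every species is an ideal gas at 1 atm and 298.15 K; the entropy term is minus the temperature times the change of entropy, product side less reactant side, a plus sign for entropy lost. A correction of +0.4 kcal/mol leads from this step's reaction energy of -44.3 kcal/mol in electronic energy to -43.9 kcal/mol in free energy. This correction is made of +0.5 kcal/mol in zero-point energy and thermal enthalpy and -0.1 kcal/mol in the entropy term. Over 17,607 computed steps of every class in which one molecule becomes another (up to 26 non-hydrogen atoms), the correction has a median of +0.1 kcal/mol, and four in five lie between -1.6 kcal/mol and +3.1 kcal/mol; without a class to go by, the rule by the count of molecules gives the estimate: the electronic reaction energy itself, with a margin of 3.0 kcal/mol. In this one class 141 steps are counted: median correction +1.3 kcal/mol, four fifths of them between +0.5 kcal/mol and +2.2 kcal/mol; this step lies under that range. The class's own rule puts the reaction energy in free energy of a further step of the class at its electronic reaction energy plus 1.3 kcal/mol, margin 0.9 kcal/mol, which is that range's greatest distance from the median and holds at least four in five of the counted corrections; neither margin says how accurate a reaction energy is at this level: each measures the spread of the correction; 0.9 kcal/mol on a median correction of 1.3 kcal/mol: more than half: what the class adds for a further step is the direction of the correction more than a number. Worked on this step, the rule by the count of molecules keeps -44.3 kcal/mol; the calculation has -43.9 kcal/mol; the two lie 0.4 kcal/mol apart, inside the count's margin of 3.0 kcal/mol. The class's rule yields -44.3 kcal/mol plus 1.3 kcal/mol, that is -43.0 kcal/mol, and leaves 0.9 kcal/mol to the computed -43.9 kcal/mol: inside the class's margin of 0.9 kcal/mol; here the rule by the count of molecules comes nearer; a step beyond the end of the class's range that lies nearer the median can still lie inside the class's margin, which is that range's longer side.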